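The bonds that this step has to make and break are read off the reaction as drawn, `[H]/N=N\[N:1]=[CH2:7].C[CH:4](C)[CH2:6][NH2:2]>>[H]/N=N\[NH:1][CH2:7][CH:4](C)C.[NH:2]=[CH2:6]`: it makes C4-C7 and H2-N1 and breaks C4-C6 and N2-H2. By its class are meant the steps of two public data sets, computed anew, that share its pattern of bonds formed, broken and changed in order between the same elements.

One reactant is a chain of three nitrogen atoms capped by a methylene group. The terminal nitrogen bears one hydrogen and is double-bonded to the central nitrogen. The central nitrogen is single-bonded to N1, and N1 carries a double bond to the methylene carbon C7. As drawn, N1 bears no hydrogen and C7 bears two. The other reactant is isobutylamine, a primary amine. Its nitrogen N2 carries two hydrogens, one of them H2, and is bonded to the methylene carbon C6. C6 is bonded in turn to the methine carbon C4, which bears two methyl groups and one hydrogen. All four species are drawn neutral.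

The carbon skeleton of the amine is cut between C4 and C6, and C4 is bound to C7 instead. H2 moves from N2 to N1. C7-N1 drops to a single bond. C6-N2 rises to a double bond. The nitrogen-nitrogen double bond of the chain stands outside the bonds that change. At the saddle point the reacting atoms form a ring of six atoms, running through C4, C6, N2, H2, N1 and C7.

Two molecules result. In one, N1 now bears the former H2, and the new C4-C7 bond gives C7 an isopropyl group. The other is methanimine, in which N2 keeps one hydrogen and C6 keeps two.

On geometries from B3LYP-D3(BJ)/def2-SVP throughout: electronic energies in the gas phase, with barriers from the separated molecules. 74.3 kcal/mol at M06-2X/def2-TZVP, 76.3 kcal/mol at ωB97M-V/def2-TZVP: this step's barrier moves by +2.0 kcal/mol between the two. Over 88 steps of the class, computed alike, that change has a median of +1.9 kcal/mol; its middle eight tenths run from +0.4 kcal/mol to +2.6 kcal/mol: this step lies inside that span. For a next step of this class computed alike: add the class's median to the barrier at M06-2X/def2-TZVP and allow for 1.5 kcal/mol: in eight of ten or more of these steps the sum lay that near the barrier at ωB97M-V/def2-TZVP. On this step itself 74.3 kcal/mol with the median added gives 76.2 kcal/mol, 0.1 kcal/mol from the 76.3 kcal/mol at ωB97M-V/def2-TZVP: within that allowance; with nothing added the two barriers lie 2.0 kcal/mol apart; this step is itself among the 88 steps counted.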